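In `O=[C:2]1[CH2:4][C@:8](c2ccncc2)(C(F)(F)F)[O:5]1>>O=[C:2]=[CH2:4].FC(F)(F)[C:8](c1ccncc1)=[O:5]`, C8 bears a trifluoromethyl group and a pyridyl group, C4 is a methylene, and C2 is a carbonyl carbon. The drawn reactant holds a four-membered ring. C4-C8 and O5-C2 break, while C4-C2 and C8-O5 each rise to a double bond. The step drawn here, read from left to right, is a [2+2] cycloreversion of a beta-lactone to a ketene and a carbonyl compound.

How high should the barrier be? A lead by C4-C8 would put carbocation character on C8, and the trifluoromethyl group would punish that. The forecaster expected O5-C2 to break ahead of it, with alkoxide character on O5 and acylium character on C2. The trifluoromethyl group should steady that alkoxide by induction. The forecaster reasoned that this zwitterionic flavour would keep the barrier below the cost of a synchronous cleavage. Two sigma bonds would still have to be traded for two pi bonds, and the forecaster thought the cumulated pi bond of ketene would be a weak one.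

Which way should the energy of the whole step go? The forecaster reasoned that releasing the ring would help but that making a ketene and a ketone from two strong sigma bonds would cost more. The trifluoromethyl group should make the product carbonyl a poor one. Conjugation with the pyridyl ring should offset only part of that. The forecaster concluded that the fragmentation would be uphill.

From here on, the level is ωB97M-V/def2-TZVP//B3LYP-D3(BJ)/def2-SVP in the gas phase and the energies are given in electronic energy, unless something else is named; a barrier is counted from the reactant at its lowest located minimum. The calculation finds a 57.9 kcal/mol barrier in electronic energy above the reactant at its lowest located minimum at ωB97M-V/def2-TZVP//B3LYP-D3(BJ)/def2-SVP in the gas phase. The blind forecast of 43.0 kcal/mol for the barrier in electronic energy above the reactant at its lowest located minimum at ωB97M-V/def2-TZVP//B3LYP-D3(BJ)/def2-SVP in the gas phase was 14.9 kcal/mol too low.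

What happens to that number as the kind of energy changes? Zero-point energy brings a 55.1 kcal/mol barrier in electronic energy with zero-point energy above the reactant at its lowest located minimum at ωB97M-V/def2-TZVP//B3LYP-D3(BJ)/def2-SVP in the gas phase. Enthalpy gives a 55.5 kcal/mol barrier in enthalpy above the reactant at its lowest located minimum at ωB97M-V/def2-TZVP//B3LYP-D3(BJ)/def2-SVP in the gas phase. Harmonic free energy gives a 54.8 kcal/mol barrier in free energy (harmonic, 1 atm) above the reactant at its lowest located minimum at ωB97M-V/def2-TZVP//B3LYP-D3(BJ)/def2-SVP in the gas phase. Treating the low modes after Grimme brings a 54.6 kcal/mol barrier in free energy (low modes after Grimme, 1 atm) above the reactant at its lowest located minimum at ωB97M-V/def2-TZVP//B3LYP-D3(BJ)/def2-SVP in the gas phase. The standard state of a free energy for dissolved molecules is the fixed reference concentration at which every species is counted. The molar standard state brings a 54.8 kcal/mol barrier in free energy (harmonic, 1 M) above the reactant at its lowest located minimum at ωB97M-V/def2-TZVP//B3LYP-D3(BJ)/def2-SVP in the gas phase. With low modes after Grimme on the molar standard state, the saddle point stands at a 54.6 kcal/mol barrier in free energy (low modes after Grimme, 1 M) above the reactant at its lowest located minimum at ωB97M-V/def2-TZVP//B3LYP-D3(BJ)/def2-SVP in the gas phase.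

What do other levels make of the same geometries? The barrier in electronic energy above the reactant at its lowest located minimum in the gas phase, always with the saddle point and the minima on both sides as optimised at B3LYP-D3(BJ)/def2-SVP, comes to 53.5 kcal/mol at B3LYP-D3(BJ)/def2-SVP, 53.6 kcal/mol at B3LYP/6-31G(d), 52.6 kcal/mol at B3LYP-D3(BJ)/6-31G(d), 59.6 kcal/mol at PBE0-D3(BJ)/def2-SVP and 57.9 kcal/mol at ωB97M-V/def2-TZVP. Taking the others in turn, set against B3LYP-D3(BJ)/def2-SVP, B3LYP/6-31G(d)//B3LYP-D3(BJ)/def2-SVP moves the barrier, counted from the reactant at its lowest located minimum, by 0.1 kcal/mol, which counts as about the same, both in electronic energy in the gas phase. Next, set against B3LYP-D3(BJ)/def2-SVP, B3LYP-D3(BJ)/6-31G(d)//B3LYP-D3(BJ)/def2-SVP moves the barrier, counted from the reactant at its lowest located minimum, by 0.9 kcal/mol, which counts as about the same, both in electronic energy in the gas phase. Then, set against B3LYP-D3(BJ)/def2-SVP, PBE0-D3(BJ)/def2-SVP//B3LYP-D3(BJ)/def2-SVP raises the barrier, counted from the reactant at its lowest located minimum, by 6.1 kcal/mol, both in electronic energy in the gas phase.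

What does a continuum medium do to the barrier? Going from the gas phase to a conductor-like polarizable continuum model of acetonitrile at B3LYP-D3(BJ)/def2-SVP, in electronic energy, raises the barrier, counted from the reactant at its lowest located minimum, by 1.9 kcal/mol. Next, going from the gas phase to the SMD (solvation model based on density) continuum model of acetonitrile at B3LYP-D3(BJ)/def2-SVP, in electronic energy, raises the barrier, counted from the reactant at its lowest located minimum, by 2.6 kcal/mol. Alongside these, going from the gas phase to the SMD (solvation model based on density) continuum model of toluene at B3LYP-D3(BJ)/def2-SVP, in electronic energy, raises the barrier, counted from the reactant at its lowest located minimum, by 1.3 kcal/mol.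

Where does the step lead? The path has a reaction energy of 26.4 kcal/mol in electronic energy between the minima at the two ends of the path at B3LYP-D3(BJ)/def2-SVP in the gas phase. It also has a reaction energy of 29.5 kcal/mol in electronic energy between the minima at the two ends of the path at ωB97M-V/def2-TZVP//B3LYP-D3(BJ)/def2-SVP in the gas phase. The step has a reaction energy of 33.3 kcal/mol in electronic energy between the separate, relaxed molecules of the two sides at ωB97M-V/def2-TZVP//B3LYP-D3(BJ)/def2-SVP in the gas phase. The blind forecast of 26.0 kcal/mol for the reaction energy in electronic energy between the separate, relaxed molecules of the two sides at ωB97M-V/def2-TZVP//B3LYP-D3(BJ)/def2-SVP in the gas phase was 7.3 kcal/mol too low.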